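`C1CC1[N+:6](=[CH2:9])[O-:1].O=C1OC[CH:2]=[CH:3]1`

Let us draw the ring of atoms in which the bonds change: O1, N6, C9, C3 and C2. Three of them come from `C1CC1[N+:6](=[CH2:9])[O-:1]`, where N6 carries a cyclopropyl group, a formal positive charge and a double bond to the methylene carbon C9, and O1 carries the negative charge. The other two are the alkene carbons of the lactone `O=C1OC[CH:2]=[CH:3]1`; C3 stands next to the carbonyl carbon, C2 next to the ring methylene. At the saddle point these reacting atoms form a ring of five, and the approach is exo.

What has to happen? C9-C3 forms and O1-C2 forms. C9-N6 drops to a single bond, and C3-C2 drops to a single bond. The result is `O=C1OC[C@@H:2]2[O:1][N:6](C3CC3)[CH2:9][C@H:3]12`, a bicycle in which the new ring shares C2 and C3 with the lactone.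

Now we need energies, and a convention for them: energies are given in electronic energy at B3LYP-D3(BJ)/def2-SVP in the gas phase, unless something else is named, and a barrier is counted from the separated molecules. The saddle point and the minima on both sides are optimised there, and every other level is a single point on those structures. How high is the climb at the geometry's own level, and how far does the number differ once we change the level?

On its own structures we get a 6.3 kcal/mol barrier in electronic energy above the separated molecules at B3LYP-D3(BJ)/def2-SVP in the gas phase. Beside it stands a reaction energy of -31.0 kcal/mol in electronic energy between the separate, relaxed molecules of the two sides at B3LYP-D3(BJ)/def2-SVP in the gas phase.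

We take the closest name next. The single points give a 14.3 kcal/mol barrier in electronic energy above the separated molecules at B3LYP/6-31G(d)//B3LYP-D3(BJ)/def2-SVP in the gas phase. As for the shift, set against B3LYP-D3(BJ)/def2-SVP, B3LYP/6-31G(d)//B3LYP-D3(BJ)/def2-SVP raises the barrier, counted from the separated molecules, by 8.0 kcal/mol, both in electronic energy in the gas phase. The same level has a reaction energy of -26.1 kcal/mol in electronic energy between the separate, relaxed molecules of the two sides at B3LYP/6-31G(d)//B3LYP-D3(BJ)/def2-SVP in the gas phase.

Keeping that basis set in the name, we turn to another functional and find a 7.2 kcal/mol barrier in electronic energy above the separated molecules at M06-2X/6-31G(d)//B3LYP-D3(BJ)/def2-SVP in the gas phase. Here, set against B3LYP-D3(BJ)/def2-SVP, M06-2X/6-31G(d)//B3LYP-D3(BJ)/def2-SVP moves the barrier, counted from the separated molecules, by 1.0 kcal/mol, which counts as about the same, both in electronic energy in the gas phase. For the whole step this level yields a reaction energy of -39.5 kcal/mol in electronic energy between the separate, relaxed molecules of the two sides at M06-2X/6-31G(d)//B3LYP-D3(BJ)/def2-SVP in the gas phase.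

Two levels remain on the board, and they share their functional. With the first of them the step has a 10.1 kcal/mol barrier in electronic energy above the separated molecules at ωB97X-D/6-311+G(d,p)//B3LYP-D3(BJ)/def2-SVP in the gas phase. In this case, set against B3LYP-D3(BJ)/def2-SVP, ωB97X-D/6-311+G(d,p)//B3LYP-D3(BJ)/def2-SVP raises the barrier, counted from the separated molecules, by 3.8 kcal/mol, both in electronic energy in the gas phase. With the second we write down a 12.0 kcal/mol barrier in electronic energy above the separated molecules at ωB97X-D/def2-TZVP//B3LYP-D3(BJ)/def2-SVP in the gas phase. And for the last entry, set against B3LYP-D3(BJ)/def2-SVP, ωB97X-D/def2-TZVP//B3LYP-D3(BJ)/def2-SVP raises the barrier, counted from the separated molecules, by 5.7 kcal/mol, both in electronic energy in the gas phase. Outside that comparison, ωB97M-V/def2-TZVP, which benchmarks usually find more accurate, gives this step a barrier of 10.1 kcal/mol and a reaction energy of -34.9 kcal/mol on the same geometries.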